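Groups at the reacting atoms, as drawn in `C[NH:7][CH2:5][C:9](C)(C)[O:3]N>>C[NH:7][C:9](C)(C)[CH2:5][O:3]N`: N7 carries a methyl group and a hydrogen and stands on the methylene carbon C5, while O3 carries an amino group and stands on C9, a carbon with two methyl groups. A carbon-nitrogen bond forms, a carbon-oxygen bond forms, a carbon-nitrogen bond breaks and a carbon-oxygen bond breaks: this step and the other members of its class, steps that start from one molecule, taken from two public data sets and computed anew, share this pattern of bonds. In the steps of one class the same bonds change and the same ones share an atom; the members have at most 9 non-hydrogen atoms.

Note to self on the molecule: the reactant is a neutral open chain with no ring, a secondary amine at one end and an alkoxyamine at the other. C5 and C9 are directly bonded: N7 and O3 stand on neighbouring carbons. C5 bears two hydrogens; C9 bears none, its four bonds going to C5, O3 and the two methyl carbons. No atom in the drawing has a formal charge. Two bonds break and two form, and each of the two carbons has one of each. At the methylene carbon, C5-N7 breaks and C5-O3 forms. At the other carbon, C9-O3 breaks and C9-N7 forms. At the saddle point N7, C5, O3 and C9 make up a ring of four atoms. The product, `C[NH:7][C:9](C)(C)[CH2:5][O:3]N`, is a neutral open chain as well, and what is new in it is the pair of new bonds: C9 now bears N7 next to its two methyl groups, and the methylene carbon C5 now bears O3.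

One level throughout, B3LYP-D3(BJ)/def2-SVP, geometries and harmonic frequencies included; 298.15 K, an ideal gas at 1 atm; in this class one molecule passes through the saddle point; each barrier is taken from the minimum at the reactant end of the path. A free energy of activation holds more than the electronic barrier: the changes in zero-point energy and thermal enthalpy, and the entropy change times minus the temperature. A correction of -4.0 kcal/mol leads from this step's barrier of 81.0 kcal/mol in electronic energy to 77.0 kcal/mol in free energy. A lone molecule gives up neither its translation nor much of its rotation on the way up, so the entropy term stays small: -0.7 kcal/mol. Four in five of 104 counted steps of the class show a correction from -5.5 kcal/mol to -2.4 kcal/mol, median -4.1 kcal/mol; this step's correction lies inside that range. A margin of 1.7 kcal/mol around the electronic barrier less 4.1 kcal/mol took in at least four in five of these steps: keep it for a further step. Checked on this step itself: 76.9 kcal/mol from the rule, 77.0 kcal/mol from the calculation, a distance of 0.1 kcal/mol, inside the margin.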